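Question: which bonds are made and broken in `CO[C:5](=[O:4])[CH-:9][N+:7]#[C:1]C(C)C>>CO[c:5]1[o:4][c:1](C(C)C)[n:7][cH:9]1`, and what stands on each side of the step? The step drawn here, read from left to right, is a ring closure of a C-acyl nitrile ylide to an oxazole.

The bond to be made is C1-O4, and no bond is broken: no atom leaves its partner. As drawn, C5-O4 drops to a single bond, C9-C5 rises to a double bond, and C1-N7, a triple bond on the left, is a double bond on the right.

The reactant is a methyl ester, neutral overall, with two formal charges: a minus on C9 and a plus on N7. C9 carries one hydrogen and stands between N7 and the ester carbon C5. C5 bears the methoxy group, and O4 is its carbonyl oxygen. C1, the partner of N7 in the triple bond, bears the isopropyl group.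

The product is an oxazole, a neutral five-membered ring with one oxygen and one nitrogen. Its ring runs O4, C1, N7, C9, C5 and back to O4. The formal charges of the left side are gone, and O4 now stands between two ring carbons, C1 and C5.

Electronic energies in the gas phase are used throughout; by reaction energy is meant the difference between the reactant and the product, each at its lowest located minimum; both levels are run on one set of geometries, from B3LYP-D3(BJ)/def2-SVP. For this step the calculation gives a reaction energy of -21.7 kcal/mol at B3LYP-D3(BJ)/def2-SVP and of -29.4 kcal/mol at ωB97M-V/def2-TZVP: the reaction energy shifts by -7.7 kcal/mol. Within the class, over 54 counted steps, the shift has a median of -7.9 kcal/mol, eight of ten from -8.7 kcal/mol to -6.6 kcal/mol; this step is among those counted and lies inside that span. For a further step in this class, the reaction energy at ωB97M-V/def2-TZVP is estimated as the one at B3LYP-D3(BJ)/def2-SVP less 7.9 kcal/mol, give or take 1.3 kcal/mol (how far that span reaches from its median); such a margin covers the move from one level to the other and says nothing of the error left at the second. For this step the rule yields -21.7 kcal/mol less 7.9 kcal/mol, that is -29.6 kcal/mol, where ωB97M-V/def2-TZVP gives -29.4 kcal/mol; the two values lie 0.2 kcal/mol apart, inside the margin; taken over unchanged, the value at B3LYP-D3(BJ)/def2-SVP would lie 7.7 kcal/mol from the one at ωB97M-V/def2-TZVP.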